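A methyl group, an ethyl group and a methyl ester group sit on the reacting carbons of the reaction as drawn: `C[C:3]#[N+:2][O-:5].CC[C:7]#[C:1]C(=O)OC>>CC[c:7]1[o:5][n:2][c:3](C)[c:1]1C(=O)OC`. As drawn, from left to right, this step is a 1,3-dipolar cycloaddition of a nitrile oxide to an alkyne.

What is each molecule? The nitrile oxide `C[C:3]#[N+:2][O-:5]` is a chain of three heavy reacting atoms: C3, N2 and O5, with C3 and O5 at its ends. C3 carries the methyl group and is joined to N2 by a triple bond. N2 has a formal positive charge, and O5 has a formal negative charge and no other neighbour. The alkyne `CC[C:7]#[C:1]C(=O)OC` has its triple bond between C1 and C7. C7 carries the ethyl group. C1 carries the methyl ester group, bonded through its carbonyl carbon. C1, C3 and C7 bear no hydrogen.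

Which atoms are newly joined? Each end of the chain pairs with one alkyne carbon. The methyl-bearing C3 is bonded to the ester-bearing C1, and O5 to the ethyl-bearing C7. Two bonds form: C3-C1 and O5-C7.

What of the atoms that are joined already? C3-N2 and C1-C7 are triple as drawn on the left and ring bonds on the right. N2 and O5 stay joined.

What shape do the reacting atoms take at the saddle point? There, C1, C3, N2, O5 and C7 form a ring of five atoms.

What is new in the product? In `CC[c:7]1[o:5][n:2][c:3](C)[c:1]1C(=O)OC`, C3-C1 and O5-C7 close a new ring, which bears the methyl, ester and ethyl groups on C3, C1 and C7. The formal charges of N2 and O5 are gone.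

B3LYP-D3(BJ)/def2-SVP, gas phase, for energies, geometries and harmonic frequencies alike; in this class two molecules meet at the saddle point, and both barriers count from the separated molecules. The energy that vibrations keep at absolute zero, the zero-point energy, differs between starting point and saddle point: that difference is added. The barrier goes from 7.4 kcal/mol in electronic energy to 8.1 kcal/mol with zero-point energy: by +0.7 kcal/mol. 118 reactions counted for the class: a median correction of +0.6 kcal/mol, four in five between +0.3 kcal/mol and +1.0 kcal/mol. A margin of 0.4 kcal/mol around the electronic barrier plus 0.6 kcal/mol took in at least four in five of these reactions: keep it for a further reaction. This reaction's own sum, 8.0 kcal/mol, misses the computed 8.1 kcal/mol by 0.1 kcal/mol: inside the margin.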